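In `C#[C:6][CH2:3][OH:4].CN(C)[C:1](O)=[O:8]>>[O:4]=[CH2:3].C#[C:6][C:1](O)(N(C)C)[OH:8]` the bonds to be made are C6-C1 and H4-O8, and the bonds to be broken are C3-C6 and O4-H4. The steps classed with this one are steps that start from two molecules, taken from a public data set and computed anew; they share one pattern of bonds with it: a carbon-carbon bond forms, a hydrogen-oxygen bond forms, a carbon-carbon bond breaks, a hydrogen-oxygen bond breaks, a carbon-oxygen single bond becomes a double bond and a carbon-oxygen double bond becomes a single bond. Of a structure only the changing bonds, and which of them have an atom in common, decide on membership; 10 non-hydrogen atoms is the largest member's size.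

What is the alcohol? `C#[C:6][CH2:3][OH:4]` is a three-carbon chain with a terminal alkyne at one end. Its methylene carbon C3 is joined to O4 and to the alkyne carbon C6, and O4 carries H4. C6 bears no hydrogen of its own: its bonds run to C3 and, by the triple bond, to the terminal carbon, which carries the one hydrogen of the alkyne.

What is its partner? `CN(C)[C:1](=[O:8])O` is dimethylcarbamic acid. Its carbon C1 has three neighbours as drawn, two oxygens and one nitrogen: the double-bonded O8, a hydroxyl group and a dimethylamino group. O8 bears no hydrogen in this molecule. No atom in either reactant carries a formal charge.

How many atoms take part at the saddle point? There the reacting atoms form a ring of six atoms, made up of C1, C6, C3, O4, H4 and O8.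

What comes out? C3-O4 rises to a double bond, and C3 and O4 depart as formaldehyde, `[CH2:3]=[O:4]`. C1-O8 drops to a single bond. In `C#[C:6][C:1](O)([OH:8])N(C)C`, C1 now bears the ethynyl group through C6, two hydroxyl groups, one of them O8 with the former H4, and the dimethylamino group.

Barriers from the separated molecules, in electronic energy, in the gas phase, on geometries optimised at B3LYP-D3(BJ)/def2-SVP.

From M06-2X/def2-TZVP to ωB97M-V/def2-TZVP this step's barrier goes from 59.9 kcal/mol to 59.5 kcal/mol: by -0.4 kcal/mol. Eight of ten of the 119 steps of its class computed alike show a move between -0.2 kcal/mol and +2.2 kcal/mol, with a median of +1.4 kcal/mol: this step lies under the lower end of that span. Here the allowance outweighs the class's median move, +1.4 kcal/mol; the barrier at ωB97M-V/def2-TZVP of a next step computed alike is estimated by its barrier at M06-2X/def2-TZVP with the class's median added, give or take 1.6 kcal/mol: it held in eight of ten or more of these steps. If nothing is added, this step's barrier at M06-2X/def2-TZVP is 0.4 kcal/mol off the one at ωB97M-V/def2-TZVP; with the median added the sum reads 61.3 kcal/mol and misses by 1.8 kcal/mol: outside the allowance; for this one step adding the median widens the miss. This step is one of the 119 steps counted.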